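`[CH:2]#[N+:9][NH-:5].C1CC1[CH:4]=[CH2:3]`

Of the atoms that react here, C4 alone bears a group beyond hydrogen, a cyclopropyl group, and every other reacting atom carries hydrogen or is bonded to reacting atoms alone: `[CH:2]#[N+:9][NH-:5].C1CC1[CH:4]=[CH2:3]>>C1CC1[C@@H:4]1[CH:2]=[N:9][NH:5][CH2:3]1`.

The step drawn here, read from left to right, is a 1,3-dipolar cycloaddition of a nitrile imine to an alkene.

In the nitrile imine, C2 bears one hydrogen and is triple-bonded to N9, the central atom of a three-atom chain, which carries the formal positive charge. N9 is bonded to N5, which bears one hydrogen and the formal negative charge. The alkene has a methylene end, C3, with two hydrogens, doubly bonded to C4, which bears one hydrogen as well as the cyclopropyl group. That group is a ring of three carbons, attached to C4 through one of them, and it is drawn the same on both sides of the arrow.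

Two bonds form between the molecules. C2-C4 joins the carbon end of the chain to the substituted alkene carbon, and N5-C3 joins the nitrogen end to the methylene end. C2-N9 drops from a triple to a double bond, and C4-C3 drops to a single bond. At the saddle point, C2, N9, N5, C3 and C4 form a ring of five atoms.

The product has no formal charges and holds a new five-membered ring of three carbons and two nitrogens. In it, C2 bears one hydrogen and N5 bears one hydrogen, C3 is a ring methylene, and C4 bears one hydrogen and the cyclopropyl group, with its configuration drawn as one defined form.

Both barriers count from the separated molecules, at B3LYP-D3(BJ)/def2-SVP in the gas phase, with geometries and harmonic frequencies of that level; in this class two molecules meet at the saddle point. Added here is the change in zero-point energy, the energy that a molecule's vibrations keep even at absolute zero. The barrier goes from 6.8 kcal/mol in electronic energy to 8.1 kcal/mol with zero-point energy: by +1.3 kcal/mol. In the 176 reactions counted for this class the median correction is +1.4 kcal/mol, four in five from +0.8 kcal/mol to +1.6 kcal/mol. What to try on a further reaction of the class: add 1.4 kcal/mol, allow a margin of 0.6 kcal/mol; at least four cases in five stayed inside that. This reaction's own sum, 8.2 kcal/mol, misses the computed 8.1 kcal/mol by 0.1 kcal/mol: inside the margin.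

How often such an estimate holds was counted on some computed cases of the class; for further cases it may hold less often.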